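`Fc1ccc([C@@H:4]2[CH2:7][CH:1]=[N:8]2)cc1>>Fc1ccc(/[CH:4]=[N:8]/[CH:1]=[CH2:7])cc1`

`COC(OC)[C@@H:4]1[CH2:7][CH:1]=[N:8]1>>COC(OC)/[CH:4]=[N:8]/[CH:1]=[CH2:7]`

As drawn, from left to right, either reaction is a four-electron ring opening of a 1-azetine.

In the 4-fluorophenyl member and the dimethoxymethyl member alike, the reactant holds a four-membered ring of C1, N8, C4 and C7. C1 carries one hydrogen and is joined to N8 by the ring double bond. C7 is a methylene group between C1 and C4. C4 carries one hydrogen and the group that varies, and it is a stereocentre as drawn. The drawn change is common to both reactions: C7-C4 breaks and the ring opens. In the same step, C1-N8 drops to a single bond, C7-C1 rises to a double bond, and N8-C4 rises to a double bond. The one group that is changed sits on C4, an atom of the bond that breaks. In the 4-fluorophenyl member, C4 bears a benzene ring with fluorine on the ring carbon opposite the point of attachment. In the dimethoxymethyl member, C4 bears a single carbon that carries one hydrogen and two methoxy groups. Each product is an open chain running C7, C1, N8, C4, with C7 as a terminal methylene group. C4 keeps its hydrogen and its group, and the chain has no stereocentre.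

The zero of both barriers is the reactant at its lowest located minimum; no lower barrier is named where the two lie within 1.0 kcal/mol; no structure is optimised anew for either level: the geometries are those of B3LYP-D3(BJ)/def2-SVP; the barriers are told in electronic energy, in the gas phase. At B3LYP-D3(BJ)/def2-SVP the calculation gives 25.5 kcal/mol for the 4-fluorophenyl member and 33.8 kcal/mol for the dimethoxymethyl member: the two lie 8.3 kcal/mol apart, and the 4-fluorophenyl member has the lower barrier. The 4-fluorophenyl member's barrier stands at 24.0 kcal/mol and the dimethoxymethyl member's at 31.8 kcal/mol at B3LYP-D3(BJ)/def2-TZVP: the 4-fluorophenyl member has the lower one, by 7.8 kcal/mol. The 4-fluorophenyl member's barrier moves by -1.5 kcal/mol from B3LYP-D3(BJ)/def2-SVP to B3LYP-D3(BJ)/def2-TZVP, the dimethoxymethyl member's by -2.0 kcal/mol; the gap between the two, counted as the dimethoxymethyl member's barrier less the 4-fluorophenyl member's, changes from +8.3 kcal/mol to +7.8 kcal/mol, by 0.5 kcal/mol. Taking the counted pairs of the class together, 399 pairs of 336 reactions, 1.3 kcal/mol is the median size of a barrier's move and 0.3 kcal/mol that of a gap's; eight of ten gaps move by 1.0 kcal/mol or less; 266 of the pairs have a gap that is called at B3LYP-D3(BJ)/def2-SVP: at B3LYP-D3(BJ)/def2-TZVP the order is kept in 243 of these, turned round in none and too close to call in 23; this pair is one of those counted. Turning to a further pair of the class, what the gap is at B3LYP-D3(BJ)/def2-SVP serves as the estimate at B3LYP-D3(BJ)/def2-TZVP, and 1.0 kcal/mol is what eight of ten keep within; the barriers themselves move at least twice as far: 1.3 kcal/mol in the median against 0.3 kcal/mol; none of these numbers says how accurate either level is. The gap of this pair moves by 0.5 kcal/mol, which lies within the 1.0 kcal/mol of eight in ten; the order of the two holds, with the 4-fluorophenyl member the lower at B3LYP-D3(BJ)/def2-SVP as at B3LYP-D3(BJ)/def2-TZVP.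

How often such an estimate holds was counted on some computed cases of the class; for further cases it may hold less often.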